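Which bonds have to be made and broken, named by their atom labels, in `CCC(=O)c1cccc(-[n:9]2[n:8][n:7][c:3](C)[n:5]2)c1>>CCC(=O)c1cccc([N-:9][N+:5]#[C:3]C)c1.[N:8]#[N:7]`?

The step drawn here, read from left to right, is a loss of dinitrogen from a 2-substituted tetrazole to a nitrile imine.

C3-N7 breaks, and N9-N8 breaks. These are two bonds of one ring. No bond forms between atoms that stand apart on the reactant side.

What is the molecule on the reactant side? It is `CCC(=O)c1cccc(-n2nnc(C)n2)c1`, one neutral molecule. Its tetrazole ring has five members, four nitrogens and one carbon.

What stands on the product side? There are two molecules. One is `[N:8]#[N:7]`, dinitrogen, and its two atoms are N7 and N8, both taken from the ring. The other is `C[C:3]#[N+:5][N-:9]c1cccc(C(=O)CC)c1`, the nitrile imine, in which the three atoms N9, N5 and C3 remain as an open chain.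

Which bonds between atoms that stay joined are drawn differently? N8-N7 is a ring bond on the reactant side and rises to a triple bond in dinitrogen. C3-N5 is also a ring bond on the reactant side and rises to a triple bond in the nitrile imine.

Where do formal charges appear? The reactant is drawn with none. The nitrile imine is drawn with a negative charge on N9 and a positive charge on N5, and the molecule as a whole is neutral.

What sits at the reacting atoms? N9 bears a benzene ring, and that ring carries a propanoyl group meta to N9. C3 bears a methyl group.

The class is one in which one molecule becomes two; energies, geometries and harmonic frequencies alike come from B3LYP-D3(BJ)/def2-SVP, gas phase; both reaction energies are differences between the separate, relaxed molecules of the two sides, product side less reactant side. The correction of this step is -5.1 kcal/mol: its reaction energy is 20.4 kcal/mol in electronic energy and 15.3 kcal/mol with zero-point energy. The correction is a change in zero-point energy, the energy that every vibration keeps even at absolute zero: where one molecule splits, some of its vibrations turn into translation and rotation of the two parts, which takes from the product side's zero-point energy. Leaving the class aside and counting all 8,144 computed steps in which one molecule becomes two, none larger than 24 non-hydrogen atoms, the correction has a median of -3.8 kcal/mol, and four in five lie between -5.0 kcal/mol and -2.4 kcal/mol; without a class to go by, the estimate is the electronic reaction energy less 3.8 kcal/mol, give or take 1.4 kcal/mol. -5.2 kcal/mol is the median correction of 274 counted steps of this one class; four in five of them lie from -5.4 kcal/mol to -4.8 kcal/mol; this step's own correction lies inside that range. To estimate the reaction energy with zero-point energy of a further step of this class, take 5.2 kcal/mol off its electronic reaction energy and allow 0.4 kcal/mol (how far that range reaches from its median); a margin here is on the correction alone, not on the reaction energy's own accuracy. On this step the coarser rule gives 16.6 kcal/mol against 15.3 kcal/mol computed: 1.3 kcal/mol apart, inside the coarser rule's margin of 1.4 kcal/mol. With the class known, 20.4 kcal/mol less 5.2 kcal/mol comes to 15.2 kcal/mol, which leaves 0.1 kcal/mol to the computed 15.3 kcal/mol, inside the class's margin of 0.4 kcal/mol; the nearer estimate is the class's.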